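Start at the reactant end of the path, with nothing assumed beyond the drawing. The reaction as drawn is `COC(=O)c1ccc([C:9]2([C:8](=[O:1])[N-:3][Br:4])CC2)cc1>>COC(=O)c1ccc([C:9]2([N:3]=[C:8]=[O:1])CC2)cc1.[Br-:4]`. The step drawn here, read from left to right, is a Hofmann rearrangement of an N-haloamide anion to an isocyanate and a halide ion.

What does the drawing itself commit us to? On the left, N3 carries the formal negative charge and holds two partners, Br4 and the carbonyl carbon C8. C8 also carries O1 and is bonded to C9. C9 is a ring carbon, and it also bears the benzene ring. The small ring in the molecule has three carbon atoms, and the benzene ring holds a methyl ester group para to it. Both stand unchanged on the right-hand side. On the right, C9 is bonded to N3, N3 to C8 and C8 to O1, and Br4 stands apart as a bromide ion carrying the negative charge. Check the bookkeeping: one bond forms and two break. C9-N3 forms, C9-C8 breaks, N3-Br4 breaks. In the drawing C8-N3 rises to a double bond. So C9 trades one neighbour for another: it holds C8 on the left and N3 on the right. That much is read off the structures. Heights, distances and the sequence of the changes have to come from the calculation.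

What follows is electronic energy at B3LYP-D3(BJ)/ma-def2-SVP (with p functions on hydrogen) in a conductor-like polarizable continuum model of water, with each barrier counted from the minimum at the reactant end of the path, wherever nothing else is named; the geometries were optimised in that medium too. The bond orders are of Wiberg's kind, in the IAO basis. The path runs in one stage.

Where on it does the transition state lie? The transition state comes at 36% of the stretch of the path in which the bonds change. What distances and bond orders do C9, C8, N3 and Br4 show there? The point at 36% of the stretch of the path in which the bonds change has an electronic energy at B3LYP-D3(BJ)/ma-def2-SVP (with p functions on hydrogen) in a conductor-like polarizable continuum model of water of 14.4 kcal/mol above the minimum at the reactant end of the path, with 2.03 Å for C9-N3 (bond order 0.28), 1.69 Å for C9-C8 (0.58), 2.56 Å for N3-Br4 (0.32). How high is that climb, then? The calculation finds a 14.4 kcal/mol barrier at B3LYP-D3(BJ)/ma-def2-SVP (with p functions on hydrogen) in a conductor-like polarizable continuum model of water, in electronic energy, above the minimum at the reactant end of the path, and beside it stands an 18.4 kcal/mol barrier at ωB97M-V/def2-TZVP//B3LYP-D3(BJ)/ma-def2-SVP (with p functions on hydrogen) in a conductor-like polarizable continuum model of water, in electronic energy, above the minimum at the reactant end of the path.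

How far have the three bonds come at that saddle point? At the transition state the three forming and breaking bonds stand, on average, at 43% of their change in bond order; under 40% counts as early and over 60% as late, so it is central; the per cent of the stretch measures something else, the place on the way. Which of N3-Br4 and C9-N3 has moved further there? At the transition state, C9-N3 is less advanced than N3-Br4. And along the path, do these two bonds change together or one after the other? Along the path C9-N3 lags behind N3-Br4. By how much, on the scale of the stretch? N3-Br4 reaches half of its change at 29% of the stretch of the path in which the bonds change, and C9-N3 reaches half of its change at 50% of that stretch. Where does C9-C8 stand on that scale? C9-C8 reaches half of its change at 44% of that stretch.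

One more test concerns C9 itself. What remains of C9-C8, and what bond order does C9-N3 carry, in the far part of the stretch? The point at 98% of the stretch of the path in which the bonds change has an electronic energy at B3LYP-D3(BJ)/ma-def2-SVP (with p functions on hydrogen) in a conductor-like polarizable continuum model of water of 26.4 kcal/mol below the minimum at the reactant end of the path, with 1.49 Å for C9-N3 (bond order 0.88), 2.16 Å for C9-C8 (0.05), 3.17 Å for N3-Br4 (0.01). At 98% of that stretch the path is not yet at its end: the energy there lies 15.4 kcal/mol above the minimum at the product end of the path. The calculation gives a -41.8 kcal/mol reaction energy at B3LYP-D3(BJ)/ma-def2-SVP (with p functions on hydrogen) in a conductor-like polarizable continuum model of water, in electronic energy, between the minima at the two ends of the path.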